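`[N-:9]=[N+:1]=[O:6].C[C:2](C1CCC1)=[CH2:4]`

Reading this as I would any substrate on a route, the alkene has one loaded carbon and one open carbon. C2 carries a methyl group and a cyclobutyl group and no hydrogen. C4, the other alkene carbon, is a methylene end with two hydrogens and nothing else on it. The other partner is a chain of three atoms with no substituent at all: N9 at one end with the formal negative charge, N1 in the middle with the formal positive charge, and O6 at the other end.

The step is written `[N-:9]=[N+:1]=[O:6].C[C:2](C1CCC1)=[CH2:4]>>C[C@@:2]1(C2CCC2)[O:6][N:1]=[N:9][CH2:4]1`. As drawn, from left to right, this step is a 1,3-dipolar cycloaddition of nitrous oxide to an alkene.

On the drawing, O6 ends up on C2, the carbon with the methyl and cyclobutyl groups, and N9 ends up on C4, the methylene end. O6-C2 forms, and N9-C4 forms. That makes two new bonds, and the new ring runs from C2 through O6, N1, N9 and C4 back to C2. C2-C4 drops to a single bond. O6-N1 drops to a single bond as well. N1 and N9 are drawn with a double bond on both sides of the arrow. In the drawn ring, O6 sits between C2 and N1, and N9 sits between N1 and C4, which keeps its two hydrogens. C2 ends up holding four different groups, namely methyl, cyclobutyl, O6 and C4, and the drawing gives it one definite configuration. The cyclobutyl ring stays whole.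

Some ground rules are needed to follow these atoms along the path. Unless something else is named, barriers are counted from the complex of the two partners and given in electronic energy, in the gas phase, at B3LYP-D3(BJ)/def2-SVP. By bond order is meant the Wiberg bond order in the IAO basis. The path runs in one stage.

Start with the two pairs of atoms that end up bonded, O6 with C2 and N9 with C4. In the calculation, at 2% of the stretch of the path in which the bonds change, the electronic energy at B3LYP-D3(BJ)/def2-SVP in the gas phase is 14.4 kcal/mol above the complex of the two partners, with O6-C2 at 2.50 Å (bond order 0.05), N9-C4 at 2.45 Å (0.06).

Where does the transition state lie? The transition state comes at 42% of the stretch of the path in which the bonds change. How far have the two forming bonds come at that point? Early or late is judged here by the bond orders: on average the two forming bonds have come 38% of their way at the transition state (early under 40%, late over 60%), which makes it early; the place on the way, in per cent of the stretch, is a second measure. How high is the climb to it? The calculation gives a 25.9 kcal/mol barrier at B3LYP-D3(BJ)/def2-SVP in the gas phase, in electronic energy, above the complex of the two partners. Beside it stands a 30.5 kcal/mol barrier at ωB97M-V/def2-TZVP//B3LYP-D3(BJ)/def2-SVP in the gas phase, in electronic energy, above the complex of the two partners.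

Look again at O6-C2 and N9-C4: at 42% of the stretch of the path in which the bonds change, the electronic energy at B3LYP-D3(BJ)/def2-SVP in the gas phase is 25.9 kcal/mol above the complex of the two partners, with O6-C2 at 2.16 Å (bond order 0.28), N9-C4 at 2.01 Å (0.45).

Then, from the point at 42% of that stretch the energy has 31.1 kcal/mol yet to fall to the minimum at the product end of the path. The step comes out with a -5.2 kcal/mol reaction energy at B3LYP-D3(BJ)/def2-SVP in the gas phase, in electronic energy, between the minima at the two ends of the path.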